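The step as drawn is `O[C:7](O)=[O:8].C=[N:1][CH:6]=C>>C=[N:1][C:7](O)(O)[O:8][CH:6]=C`. On one side stands carbonic acid, `[O:8]=[C:7](O)O`: its central carbon C7 carries two hydroxy groups and a double bond to O8, and O8 carries nothing else. On the other side stands `C=[CH:6][N:1]=C`, an imine built from a chain of three carbons and one nitrogen, with the nitrogen N1 in second place. N1 bears no hydrogen. It has a double bond to a methylene end and a single bond to C6. C6 bears one hydrogen and a double bond to a second methylene end, and these two carbons make up a vinyl group on nitrogen. No atom carries a formal charge in any of the three structures. What is called its class here: steps of two public data sets, computed anew, whose bonds form, break and change in order between the same elements and in the same pattern as this one's.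

All the changes lie among four atoms: N1, C6, C7 and O8. At the saddle point these reacting atoms form a ring of four atoms. C7-N1 forms, joining the acid carbon to the imine nitrogen. O8-C6 forms, joining the oxygen to the vinyl carbon. C6-N1 breaks. C7-O8 drops to a single bond. The two hydroxy groups keep their hydrogens, and no hydrogen changes its place anywhere in the step. Both double bonds to the methylene ends stand on both sides of the arrow. What is new in `C=[CH:6][O:8][C:7](O)(O)[N:1]=C` is a carbon, C7, with three oxygens and one nitrogen on it, and an oxygen, O8, that links C7 to the vinyl group, while N1 now bears C7 in place of C6.

On geometries from B3LYP-D3(BJ)/def2-SVP throughout: electronic energies in the gas phase, with barriers from the separated molecules. -4.4 kcal/mol: by so much this step's barrier moves from B3LYP/def2-SVP, 69.4 kcal/mol, to B3LYP-D3(BJ)/def2-SVP, 65.0 kcal/mol. Its class, 121 steps computed alike, has a median of -5.4 kcal/mol for that change, with eight of ten from -7.3 kcal/mol to -4.1 kcal/mol: this step lies inside that span. Add the class's median to a barrier at B3LYP/def2-SVP: in eight of ten or more of these steps the sum lay within 1.9 kcal/mol of the barrier at B3LYP-D3(BJ)/def2-SVP; on a next step of the class allow for as much. For this step too the sum came within the allowance: 64.0 kcal/mol, 1.0 kcal/mol from its barrier at B3LYP-D3(BJ)/def2-SVP; with nothing added the two barriers lie 4.4 kcal/mol apart; this step is itself among the 121 steps counted.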